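On seeing `O=c1o[c:1](C(F)(F)F)[cH:4][cH:3][cH:5]1.CC(=O)[C:9]#[CH:7]>>CC(=O)[C:9]1=[CH:7][C@@:1]2(C(F)(F)F)OC(=O)[C@@H:5]1[CH:3]=[CH:4]2`, the forecaster thought that the orbitals of the two molecules would be weakly matched. The step drawn here, read from left to right, is a Diels-Alder reaction of a 2-pyrone with an alkyne. Partner A is `O=c1[cH:5][cH:3][cH:4][c:1](C(F)(F)F)o1`, which bears C1, C3, C4 and C5, and partner B is `[CH:7]#[C:9]C(C)=O`, which bears C7 and C9.

The ring of partner A holds six atoms: the ring oxygen, the carbonyl carbon, and C1, C3, C4 and C5. Read around that ring, C1 is bonded to C4, C4 to C3 and C3 to C5. C1 carries the trifluoromethyl group and is bonded to the ring oxygen, while C5 is bonded to the carbonyl carbon. In partner B, C9 carries the acetyl group and C7 is the terminal alkyne carbon. Two bonds form, C5-C9 and C1-C7. In the product, the ring oxygen and the carbonyl carbon bridge C1 and C5, and double bonds join C3 to C4 and C7 to C9.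

The forecaster reasoned that both partners would be electron-poor. It thought that the trifluoromethyl group would lower the electron density of the diene further. It also reasoned that partner A would give up ring stabilisation at the transition state. The forecaster inferred a free-energy barrier above the separated molecules from these points, and it reasoned that an entropic penalty would be part of that figure.

The forecaster mistook C9 for the electrophilic end of partner B, reasoning that the acetyl group would polarise the alkyne, though that polarisation in fact makes the terminal carbon C7 the electrophilic end. C5 should be the more nucleophilic end of the diene, as the end without the trifluoromethyl group. The forecaster expected C5-C9 to be the shorter forming bond at the transition state, and C1-C7 should stay the longer one. The forecaster pictured a moderate difference between the two. The forecaster assumed a reaction downhill but not strongly so, and it concluded that the transition state would be central.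

The calculation begins with the separate partners. Energies are given in free energy (low modes after Grimme, 1 M) at ωB97X-D/def2-TZVP//B3LYP-D3(BJ)/def2-SVP in the gas phase, unless something else is named, and a barrier is counted from the separated molecules. Partner A has the HOMO of partner A at -7.3 eV at B3LYP-D3(BJ)/def2-SVP and the LUMO of partner A at -2.5 eV at B3LYP-D3(BJ)/def2-SVP. Partner B has the HOMO of partner B at -7.4 eV at B3LYP-D3(BJ)/def2-SVP and the LUMO of partner B at -1.8 eV at B3LYP-D3(BJ)/def2-SVP. Across the pair, the gap from the HOMO of partner A to the LUMO of partner B at B3LYP-D3(BJ)/def2-SVP, 5.5 eV, is larger than the gap from the HOMO of partner B to the LUMO of partner A at B3LYP-D3(BJ)/def2-SVP, 4.9 eV.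

At the saddle point, both partners pay a price in shape: the electronic distortion energy of partner B at B3LYP-D3(BJ)/def2-SVP in the gas phase, 11.5 kcal/mol, is smaller than that of partner A, 20.7 kcal/mol. Set against that price stands an electronic interaction energy of -18.8 kcal/mol between the two distorted partners at the transition state at B3LYP-D3(BJ)/def2-SVP in the gas phase. The energy profile opens with a barrier of 13.3 kcal/mol in electronic energy above the separated molecules at B3LYP-D3(BJ)/def2-SVP in the gas phase.

Going from the gas phase to a conductor-like polarizable continuum model of toluene at B3LYP-D3(BJ)/def2-SVP, in electronic energy, raises the barrier, counted from the separated molecules, by 1.1 kcal/mol, and going from the gas phase to the SMD (solvation model based on density) continuum model of toluene at B3LYP-D3(BJ)/def2-SVP, in electronic energy, raises the barrier, counted from the separated molecules, by 1.3 kcal/mol. For the other medium, going from the gas phase to a conductor-like polarizable continuum model of acetonitrile at B3LYP-D3(BJ)/def2-SVP, in electronic energy, raises the barrier, counted from the separated molecules, by 2.1 kcal/mol, and going from the gas phase to the SMD (solvation model based on density) continuum model of acetonitrile at B3LYP-D3(BJ)/def2-SVP, in electronic energy, raises the barrier, counted from the separated molecules, by 1.7 kcal/mol.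

Free energy comes next, with the functional and basis set varied: the barrier in free energy (low modes after Grimme, 1 M) above the separated molecules in the gas phase, always with the saddle point and the minima on both sides as optimised at B3LYP-D3(BJ)/def2-SVP, comes to 26.0 kcal/mol at B3LYP-D3(BJ)/def2-SVP, 24.9 kcal/mol at B3LYP-D3(BJ)/6-31G(d), 23.4 kcal/mol at PBE0-D3(BJ)/def2-SVP, 29.7 kcal/mol at ωB97X-D/def2-SVP and 33.5 kcal/mol at ωB97X-D/def2-TZVP. The blind forecast of 30.0 kcal/mol for the barrier in free energy (low modes after Grimme, 1 M) above the separated molecules at ωB97X-D/def2-TZVP//B3LYP-D3(BJ)/def2-SVP in the gas phase came out 3.5 kcal/mol too low. The whole step comes to a -26.0 kcal/mol reaction energy in free energy (low modes after Grimme, 1 M) between the separate, relaxed molecules of the two sides at ωB97X-D/def2-TZVP//B3LYP-D3(BJ)/def2-SVP in the gas phase.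

Now the geometry. The two new bonds in the finished bicycle show a C5-C9 distance of 1.53 Å at the product end of the path and a C1-C7 distance of 1.52 Å. The optimised saddle point has a C5-C9 distance of 2.39 Å at the transition state. The forecast of 2.15 Å for C5-C9 came out 0.24 Å too short. Across the other new bond, the same structure has a C1-C7 distance of 2.09 Å. The forecast of 2.40 Å for C1-C7 came out 0.31 Å too long.

What remains is the character of the passage between the two ends. The path runs in one stage. For the description of the bonds, charges are IAO charges and bond orders are Wiberg bond orders in the IAO basis, at B3LYP-D3(BJ)/def2-SVP. The saddle point carries C5-C9 with a bond order of 0.25 at the transition state and C1-C7 with a bond order of 0.40. C5-C9 stands at 26% of its change in bond order, and C1-C7 stands at 40% of its change in bond order. Within the ring, the same structure has C3-C4 with a bond order of 1.45, C5-C3 with a bond order of 1.43 and C4-C1 with a bond order of 1.32. The bond between the alkyne carbons stands as C9-C7 with a bond order of 2.41. Between the partners, partner A has given up 0.03 e of charge at the transition state, and partner B has taken up 0.03 e of charge at the transition state. Over the pair of new bonds, the two forming bonds have made 33% of their change in bond order on average at the transition state, and the structure has a synchronicity of 0.78 at the transition state. The blind forecast that the transition state would be central does not hold: the transition state is early.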